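Two small molecules face each other in this case, and their structures can be read before any energy is named. The nitrile imine `C[N-:7][N+:4]#[C:1]C(F)(F)F` is a chain of three reacting atoms: C1 carries a trifluoromethyl group, N4 stands in the middle with the formal positive charge, and N7 carries a methyl group and the formal negative charge. The alkene `C/[CH:6]=[CH:2]\CC#N` is drawn cis. Its double bond joins C6, which bears a methyl group, to C2, which bears a cyanomethyl group. One methylene carbon stands between C2 and the cyano group.

Each end of the chain must find one alkene carbon, and this can happen in two ways. Path 1 is drawn as `C[N-:7][N+:4]#[C:1]C(F)(F)F.C/[CH:6]=[CH:2]\CC#N>>C[N:7]1[N:4]=[C:1](C(F)(F)F)[C@H:6](C)[C@@H:2]1CC#N`: C1-C6 and N7-C2 form. Path 2 is drawn as `C[N-:7][N+:4]#[C:1]C(F)(F)F.C/[CH:6]=[CH:2]\CC#N>>C[N:7]1[N:4]=[C:1](C(F)(F)F)[C@@H:2](CC#N)[C@H:6]1C`: C1-C2 and N7-C6 form. Each path makes one carbon-carbon bond and one nitrogen-carbon bond, and each closes a five-membered ring holding C1, N4, N7 and the two alkene carbons. In both, the alkene bond between C2 and C6 drops to a single bond, and C1-N4, drawn triple in the nitrile imine, is drawn double in the ring. The two products differ in the placing of their substituents. In the product of path 1, C2 with its cyanomethyl group is bonded to N7, and C6 with its methyl group is bonded to C1. In the product of path 2 the partners are exchanged: C2 is bonded to C1, and C6 to N7.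

The forecaster thought that the size of the groups should outweigh electronic effects. It reasoned that the trifluoromethyl group on C1 would matter most. Path 1 would set C1 against C6 with its methyl group, and would leave the small methyl group on N7 to meet C2 and its longer branch. Path 2 was expected to push the trifluoromethyl group toward the carbon with the cyanomethyl branch, at a cost in energy. The forecaster judged that the methyl group on C6 would give a weak electronic preference for C1 pairing with C2, and it expected that preference to offset part of the cost. The forecaster expected that path 1 would have the lower barrier, and it guessed a definite size for the gap.

What follows is electronic energy at ωB97M-V/def2-TZVP on geometries from B3LYP-D3(BJ)/def2-SVP in the gas phase, with each barrier counted from the separated molecules, wherever nothing else is named. On the ordering of the two paths, the blind forecast that path 1 would have the lower barrier holds: the barrier in electronic energy above the separated molecules at ωB97M-V/def2-TZVP//B3LYP-D3(BJ)/def2-SVP in the gas phase on path 2, 6.7 kcal/mol, is higher than that on path 1, 4.8 kcal/mol. The blind forecast of 1.5 kcal/mol for the gap by which path 1 would lie below the other, both barriers taken in electronic energy above the separated molecules at ωB97M-V/def2-TZVP//B3LYP-D3(BJ)/def2-SVP in the gas phase, came out 0.4 kcal/mol too small, which counts as a hit.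

The two saddle points can now be followed. At each transition state the reacting atoms form a ring of five atoms. Judging how far the new bonds have come calls for a measure: bond orders are Wiberg bond orders in the IAO basis, at B3LYP-D3(BJ)/def2-SVP. Path 1 joins the carbon with the trifluoromethyl group to the carbon with the methyl group, and the nitrogen end to the cyanomethyl-bearing carbon. There, C1-C6 has covered 25% of the way to its product bond order at the transition state of path 1, and N7-C2 has covered 20% of the way to its product bond order. Path 2 pairs the same ends the other way round. Here C1-C2 has covered 23% of the way to its product bond order at the transition state of path 2, and N7-C6 has covered 20% of the way to its product bond order. Read along the reaction coordinate, the transition state is early in both paths. The two paths are about the same in the mean share of their change in bond order that the two forming bonds have made and the synchronicity, all at the transition state.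

With barriers and bond progress in place, the comparison of the paths can be stated. Path 1 is favoured over path 2, of the paths computed, and the barrier in electronic energy above the separated molecules at ωB97M-V/def2-TZVP//B3LYP-D3(BJ)/def2-SVP in the gas phase of path 2 lies 1.9 kcal/mol above that of path 1. The ring products come next, with their substituents placed differently. For these two, the reaction energy in electronic energy between the separate, relaxed molecules of the two sides at ωB97M-V/def2-TZVP//B3LYP-D3(BJ)/def2-SVP in the gas phase on path 1, -75.2 kcal/mol, and that on path 2, -75.5 kcal/mol, are about the same. The functional used for the geometries supplies a last comparison, in which the barrier in electronic energy above the separated molecules at B3LYP-D3(BJ)/def2-SVP in the gas phase on path 2, 0.9 kcal/mol, is higher than that on path 1, -1.0 kcal/mol.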